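The forecaster could see the drawn structures and the list of bonds that change, and it could see no energy or geometry from the calculation. The reaction as drawn is `C=[C:9](N)[CH2:2][C-:4]=[NH2+:6]>>C=[C:9](N)[C:4]([NH2:6])=[CH2:2]`. In the reactant, the methylene carbon C2 stands between C9 and C4. C9 carries an amino group and a terminal methylene, while C4 carries a formal negative charge and is double-bonded to the positively charged N6. C4-C9 forms and C9-C2 breaks: C9 passes from C2 to C4. C4-N6 drops to a single bond and C4-C2 rises to a double bond. In the product, C4 bears the amino group N6 and C2 has become a terminal methylene.

The forecaster pictured the reactant as a singlet carbene at C4, and it pictured the nitrogen lone pair donating into the empty orbital of that carbon. The forecaster reasoned that a vinyl group should migrate through a bridged arrangement, and that its pi system should help hold the three centres together. The amino group on C4 was expected to work against this, since it should lower the electrophilicity of the carbene. The amino group on C9 was expected to make the migrating carbon a better bridge. The product should be a conjugated closed-shell molecule, and the forecaster expected the step to run strongly downhill. The forecaster concluded that the barrier would come from a balance of the stabilised carbene against the assisted migration and the downhill outcome. The new bond was expected to be still long at the transition state, and the breaking bond should have stretched only in part from its single-bond length. The forecaster reasoned that a strongly downhill step with its new bond far from made should have an early transition state.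

What the calculation gives begins with the energies. Unless something else is named, an energy here is an electronic energy at ωB97M-V/def2-TZVP on geometries from B3LYP-D3(BJ)/def2-SVP in the gas phase, and a barrier is counted from the minimum at the reactant end of the path. For the step as a whole, the calculation assigns a -30.5 kcal/mol reaction energy in electronic energy between the minima at the two ends of the path at ωB97M-V/def2-TZVP//B3LYP-D3(BJ)/def2-SVP in the gas phase. The height of the barrier comes next. On the geometries optimised at B3LYP-D3(BJ)/def2-SVP, the saddle point's and those of the minima on both sides, the barrier in electronic energy above the minimum at the reactant end of the path in the gas phase comes to 40.8 kcal/mol at B3LYP-D3(BJ)/def2-SVP, 40.5 kcal/mol at M06-2X/def2-TZVP and 42.7 kcal/mol at ωB97M-V/def2-TZVP. The blind forecast of 18.0 kcal/mol for the barrier in electronic energy above the minimum at the reactant end of the path at ωB97M-V/def2-TZVP//B3LYP-D3(BJ)/def2-SVP in the gas phase lies 24.7 kcal/mol under the calculated value.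

Now the new bond. The computed geometries have C4-C9 at 1.49 Å at the product end of the path and C4-C9 at 1.72 Å at the transition state. The forecast of 2.00 Å for C4-C9 is 0.28 Å longer than the calculated value.

The breaking bond comes next, with C9-C2 at 1.52 Å at the reactant end of the path and C9-C2 at 1.81 Å at the transition state. The forecast of 1.80 Å for C9-C2 is 0.01 Å shorter than the calculated value and counts as a hit.

The motion across the barrier appears as a single imaginary frequency of 639i cm-1. C4-C9 makes up 40% of the stretching of the two forming and breaking bonds in the imaginary mode, and C9-C2 makes up 60% of the stretching of the two forming and breaking bonds in the imaginary mode.

The last question is the look of the saddle point. By bond order is meant the Wiberg bond order in the IAO basis, by charge the IAO charge, at B3LYP-D3(BJ)/def2-SVP. The two carbon-carbon bonds that form and break have a C4-C9 bond order of 0.63 at the transition state and a C9-C2 bond order of 0.55. The two bonds at C4 that only change order have a C4-N6 bond order of 1.25 and a C4-C2 bond order of 1.35. C4-C9 stands at 62% of its change in bond order, and C9-C2 stands at 45% of its change in bond order. At the transition state, C4-C9 is further along than C9-C2. The two forming and breaking bonds have made 54% of their change in bond order on average at the transition state. Along the path the bonds change in one stage. The blind forecast that the transition state would be early does not hold: the saddle point is central.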